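The ring of atoms in which the bonds change has five members at the saddle point of `Cc1ccc([N:2]=[N+:3]=[N-:8])cc1.C[C:4]1=[CH:6]C1>>Cc1ccc([N:2]2[N:3]=[N:8][C@@:4]3(C)C[C@@H:6]23)cc1`: N2, N3, N8, C4 and C6. As drawn, from left to right, this step is a 1,3-dipolar cycloaddition of an azide to an alkene. The azide is an aryl azide. Its benzene ring carries a methyl group and, para to it, a chain of three nitrogen atoms. N2 is the inner atom of the chain, bonded to the benzene ring and drawn with a double bond to N3. N3 is the central atom and has a formal positive charge. It is drawn with a second double bond, to the terminal atom N8, which has a formal negative charge. The alkene is a methylcyclopropene: a three-membered ring of carbon atoms in which C4 and C6 share the double bond and the third ring atom is an unlabelled methylene group. C4 bears a methyl group and C6 a single hydrogen. Two carbon-nitrogen bonds form: N2-C6 and N8-C4. The nitrogen with the aryl group thereby joins the alkene carbon with the hydrogen, and the terminal nitrogen joins the alkene carbon with the methyl group. C6-C4 drops to a single bond, and N2-N3 drops to a single bond. N3-N8 is drawn as a double bond on both sides, and the drawn product has no formal charges. New in the product is a triazoline ring, fused along C4-C6 to the three-membered carbon ring. N2 now bears the aryl group, N3 and C6. C4 bears the methyl group, N8, C6 and the ring methylene, and C6 bears its hydrogen, N2, C4 and the ring methylene. B3LYP-D3(BJ)/def2-SVP, gas phase, for energies, geometries and harmonic frequencies alike; in this class two molecules meet at the saddle point, and both barriers count from the separated molecules. Added here is the change in zero-point energy, the energy that a molecule's vibrations keep even at absolute zero. 10.3 kcal/mol in electronic energy, 11.1 kcal/mol with zero-point energy: a correction of +0.8 kcal/mol. Four in five of 470 counted reactions of the class show a correction from +0.9 kcal/mol to +1.4 kcal/mol, median +1.1 kcal/mol. Among these reactions a correction of +1.1 kcal/mol brought the electronic barrier to the one with zero-point energy, within a margin of 0.3 kcal/mol, in at least four cases in five. This reaction's own sum, 11.4 kcal/mol, misses the computed 11.1 kcal/mol by 0.3 kcal/mol: inside the margin.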